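How far does the barrier of this step depend on the level of theory used for its energy?

Let us begin with the drawing: `[CH2:1]=[CH:2][CH:8]=[CH2:5].c1coc(C[CH:9]=[O:6])c1>>c1coc(C[C@@H:9]2[CH2:1][CH:2]=[CH:8][CH2:5][O:6]2)c1`. On the left, C1 and C5 are the two methylene ends of an open chain of four carbons, with C2 and C8 in the middle, and these four atoms carry hydrogen alone. The other molecule has its reacting atoms in an aldehyde group: C9 carries O6, one hydrogen and a methylene group, and that methylene group links C9 to a furan ring. On the right, C1-C9 and C5-O6 are new bonds, and they close a ring of six atoms with one oxygen in it. C2-C8 rises to a double bond. C1-C2 and C8-C5 each drop to a single bond, and C9-O6 drops to a single bond as well.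

The step drawn here, read from left to right, is a hetero-Diels-Alder reaction of a diene with a heterodienophile.

In the calculation the transition state is endo, and its reacting atoms form a ring of six atoms. The saddle point and the minima on both sides were optimised at B3LYP-D3(BJ)/def2-SVP in gas phase, and every other level here is a single point on those structures. So what are the questions? How high is the barrier at the geometry's own level, and what reaction energy goes with it? At each other level, which way does the barrier shift, and by how much?

The level is B3LYP-D3(BJ)/def2-SVP in the gas phase, the energies are given in electronic energy and a barrier is counted from the separated molecules, unless something else is named. For this step, the calculation has a barrier that comes to 18.3 kcal/mol in electronic energy above the separated molecules at B3LYP-D3(BJ)/def2-SVP in the gas phase and a -28.0 kcal/mol reaction energy in electronic energy between the separate, relaxed molecules of the two sides at B3LYP-D3(BJ)/def2-SVP in the gas phase.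

Now the single points, beginning with B3LYP/6-31G(d). Here the step shows a barrier that comes to 25.6 kcal/mol in electronic energy above the separated molecules at B3LYP/6-31G(d)//B3LYP-D3(BJ)/def2-SVP in the gas phase and a -22.4 kcal/mol reaction energy in electronic energy between the separate, relaxed molecules of the two sides at B3LYP/6-31G(d)//B3LYP-D3(BJ)/def2-SVP in the gas phase. Going from B3LYP-D3(BJ)/def2-SVP to B3LYP/6-31G(d)//B3LYP-D3(BJ)/def2-SVP, in electronic energy in the gas phase, raises the barrier, counted from the separated molecules, by 7.3 kcal/mol.

Next comes PBE0-D3(BJ)/def2-SVP, which keeps the basis set of the geometry's own level and brings in another functional. This single point yields a barrier that comes to 16.3 kcal/mol in electronic energy above the separated molecules at PBE0-D3(BJ)/def2-SVP//B3LYP-D3(BJ)/def2-SVP in the gas phase, along with a -36.7 kcal/mol reaction energy in electronic energy between the separate, relaxed molecules of the two sides at PBE0-D3(BJ)/def2-SVP//B3LYP-D3(BJ)/def2-SVP in the gas phase. Going from B3LYP-D3(BJ)/def2-SVP to PBE0-D3(BJ)/def2-SVP//B3LYP-D3(BJ)/def2-SVP, in electronic energy in the gas phase, lowers the barrier, counted from the separated molecules, by 2.0 kcal/mol.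

Then take M06-2X/def2-TZVP, where functional and basis set both differ from those of the geometry's own level. The same structures now carry a barrier that comes to 23.1 kcal/mol in electronic energy above the separated molecules at M06-2X/def2-TZVP//B3LYP-D3(BJ)/def2-SVP in the gas phase and a -29.9 kcal/mol reaction energy in electronic energy between the separate, relaxed molecules of the two sides at M06-2X/def2-TZVP//B3LYP-D3(BJ)/def2-SVP in the gas phase. Going from B3LYP-D3(BJ)/def2-SVP to M06-2X/def2-TZVP//B3LYP-D3(BJ)/def2-SVP, in electronic energy in the gas phase, raises the barrier, counted from the separated molecules, by 4.8 kcal/mol.

The last two levels share a functional and differ in basis set. With one of them, the step shows a barrier that comes to 22.9 kcal/mol in electronic energy above the separated molecules at ωB97X-D/6-311+G(d,p)//B3LYP-D3(BJ)/def2-SVP in the gas phase and a -29.1 kcal/mol reaction energy in electronic energy between the separate, relaxed molecules of the two sides at ωB97X-D/6-311+G(d,p)//B3LYP-D3(BJ)/def2-SVP in the gas phase. Going from B3LYP-D3(BJ)/def2-SVP to ωB97X-D/6-311+G(d,p)//B3LYP-D3(BJ)/def2-SVP, in electronic energy in the gas phase, raises the barrier, counted from the separated molecules, by 4.6 kcal/mol. With the other, the step shows a barrier that comes to 24.4 kcal/mol in electronic energy above the separated molecules at ωB97X-D/def2-TZVP//B3LYP-D3(BJ)/def2-SVP in the gas phase and a -28.4 kcal/mol reaction energy in electronic energy between the separate, relaxed molecules of the two sides at ωB97X-D/def2-TZVP//B3LYP-D3(BJ)/def2-SVP in the gas phase. Going from B3LYP-D3(BJ)/def2-SVP to ωB97X-D/def2-TZVP//B3LYP-D3(BJ)/def2-SVP, in electronic energy in the gas phase, raises the barrier, counted from the separated molecules, by 6.1 kcal/mol.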